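In `COC(=O)[C:7]1=[C:3](C2CC2)[CH2:6][N:2]=[N:9][CH2:5]1>>COC(=O)[C:7]([C:3](C1CC1)=[CH2:6])=[CH2:5].[N:2]#[N:9]` the bonds to be broken are C6-N2 and C5-N9, and no pair of atoms that is unbonded on the left becomes bonded on the right. What is made here is bond order on links that already exist. C6-C3 rises to a double bond, C7-C5 rises to a double bond, and N9-N2 goes from the double bond drawn on the left to the triple bond drawn on the right. C3-C7 drops to a single bond. The step drawn here, read from left to right, is a retro-Diels-Alder loss of dinitrogen from a 3,6-dihydropyridazine to a diene.

The reactant, `COC(=O)[C:7]1=[C:3](C2CC2)[CH2:6][N:2]=[N:9][CH2:5]1`, is a single six-membered ring carrying a cyclopropyl group and a methyl ester group. Read around that ring, the atoms run C7, C3, C6, N2, N9, C5 and back to C7. The drawn double bonds are C3-C7 and N9-N2, and a methylene carbon stands on each side between them. C3 bears the cyclopropyl group, attached through one carbon of the three-membered ring. C7 bears the methyl ester group, attached through its carbonyl carbon. C6 and C5 are the two methylene carbons, each with two hydrogens and no other substituent: C6 is bonded to C3 and N2, and C5 is bonded to C7 and N9. N2 and N9 carry no substituent at all.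

Each breaking bond therefore joins a methylene carbon to a ring nitrogen, but the surroundings of the two differ as drawn. C6-N2 has the cyclopropyl-bearing carbon next to its carbon end, whereas C5-N9 has the ester-bearing carbon next to its carbon end.

One molecule goes in and two come out. The organic product, `[CH2:5]=[C:7]([C:3](=[CH2:6])C1CC1)C(=O)OC`, is an open chain in which C6 and C5 are the unsubstituted methylene ends of the diene, and C3 and C7 are its two inner carbons. The cyclopropyl group remains on C3 and the methyl ester group remains on C7, and none of their bonds stands among those that change. N2 and N9 leave as `N#N`.

How far a bond has come means the share that it has made of its change in Wiberg bond order between the path's two ends; energies are electronic, at B3LYP-D3(BJ)/def2-SVP, in the gas phase, counted from the minimum at the reactant end of the path. 10.3 kcal/mol up to the saddle point, -29.7 kcal/mol from end to end of the path. At the saddle point C6-N2 measures 1.95 Å (bond order 0.51) and C5-N9 measures 1.74 Å (bond order 0.64). At the saddle point the two breaking bonds have come 39% of their way on the mean; its class, 274 steps computed alike, has a median of 38%, with eight of ten from 35% to 41%: this step lies inside that span. Halved at the median of their reaction energies, -31.5 kcal/mol, these steps show a median of 38% at the saddle points of the more downhill half and of 39% in the other half: within a point of each other: in this class the two halves do not part; this step is of the less downhill half. Three classes computed alike, in the order of their median reaction energies, each with that median and with the median of how far the bonds have come at its saddle points: this step's own class, 274 steps: -31.5 kcal/mol, 38%; 251 steps of the kind a [2+2] cycloaddition of two ketenes to a 4-alkylidene beta-lactone (the diketene type): -30.8 kcal/mol, 33%; 32 steps of the kind a [2+2] cycloreversion of a cyclobutanone to a ketene and an alkene: +22.7 kcal/mol, 52%. Eight of ten or more of the steps of this step's class keep within 3 points of its median; allow for as much on a next step of the class. For steps of this kind the more reliable ωB97M-V/def2-TZVP puts the reaction energy about 5 kcal/mol lower than B3LYP-D3(BJ)/def2-SVP does, which would make it about -35 kcal/mol for this step. At ωB97M-V/def2-TZVP the median reaction energy for this step's class would be about -36 kcal/mol in place of -31.5 kcal/mol.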